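Take the structures as drawn. The reactant of the 2-furyl member, `[CH:1]1=[C:6](c2ccco2)[CH2:3]O[CH2:7]1`, and that of the 4-pyridyl member, `[CH:1]1=[C:6](c2ccncc2)[CH2:3]O[CH2:7]1`, share a five-membered ring with one oxygen. The ring carbons C3 and C7 flank that oxygen, and they carry the hydrogens H3 and H7 that leave. H3-H7 forms, while H3-C3 and C7-H7 break, and the ring ends as a furan.

What exactly has been changed? The one difference is the group on C6: a 2-furyl group in one member, a 4-pyridyl group in the other. C6 carries neither leaving hydrogen. C6 is bonded directly to C3, so the group stands next to a carbon that loses a hydrogen.

What could a swap at that position be expected to do? The forecaster pictured the 2-furyl group as a donor and the 4-pyridyl group as an acceptor. It reasoned that these opposed effects would act on both ends of the transition state at once. The forecaster expected them largely to cancel. The forecaster concluded that the two barriers would be essentially identical, and that any gap between them would be too slight to separate them.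

Barriers are counted from the reactant at its lowest located minimum; unless something else is named they are given in electronic energy, in the gas phase, at ωB97M-V/def2-TZVP//B3LYP-D3(BJ)/def2-SVP. On the two barriers themselves, the blind forecast that the two barriers would come out about the same does not hold: the barrier in electronic energy above the reactant at its lowest located minimum at ωB97M-V/def2-TZVP//B3LYP-D3(BJ)/def2-SVP in the gas phase for the 2-furyl member, 55.1 kcal/mol, is higher than that for the 4-pyridyl member, 53.9 kcal/mol. The blind forecast of 0.4 kcal/mol for the gap between the two barriers in electronic energy above the reactant at its lowest located minimum at ωB97M-V/def2-TZVP//B3LYP-D3(BJ)/def2-SVP in the gas phase came out 0.8 kcal/mol too small. Going from one member to the other, the barrier in electronic energy above the reactant at its lowest located minimum at ωB97M-V/def2-TZVP//B3LYP-D3(BJ)/def2-SVP in the gas phase of the 4-pyridyl member lies 1.2 kcal/mol below that of the 2-furyl member.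

A difference in barriers leaves open what happens at each transition state, and that has to be looked at bond by bond. The bond orders are of Wiberg's kind, in the IAO basis, at B3LYP-D3(BJ)/def2-SVP. The group on C6 stands next to C3. The bond to ask about next is H3-C3, and then C7-H7 on the other carbon beside the oxygen. Set against each other, C7-H7 and H3-C3 are about equally far along at the transition state of the 2-furyl member. For the same pair in the other member, C7-H7 and H3-C3 are about equally far along at the transition state of the 4-pyridyl member.

What about H3-H7, the one bond that forms, and the evenness of the whole change? The two members are about the same in the mean share of their change in bond order that the three forming and breaking bonds have made, the share of its change in bond order that H3-H7 has made, the share of its change in bond order that H3-C3 has made, the share of its change in bond order that C7-H7 has made and the synchronicity, all at the transition state. Where does the saddle point sit between reactant and products? The transition state is central in both members.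

And where does the step end? The reaction energy in electronic energy between the separate, relaxed molecules of the two sides at ωB97M-V/def2-TZVP//B3LYP-D3(BJ)/def2-SVP in the gas phase for the 4-pyridyl member, 14.5 kcal/mol, is lower than that for the 2-furyl member, 15.6 kcal/mol. Can the gap between the barriers be trusted apart from the choice of method? One comparison remains to be set beside it: the barrier in electronic energy above the reactant at its lowest located minimum at B3LYP-D3(BJ)/def2-SVP in the gas phase for the 2-furyl member, 52.2 kcal/mol, and that for the 4-pyridyl member, 51.2 kcal/mol, are about the same.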